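I begin with what the forecaster could see. It had the drawn structures, the bonds that change, the level and the medium. It had no number from the calculation: no energy, no length, no bond order. I start from the same place.

The step as drawn is `C=[CH:8][CH2:6][C:1](=[O:2])[N:5](C)O>>[O:2]=[C:1]=[CH2:6].C=[CH:8][N:5](C)O`.

I fix the atoms. C6 is joined to C8 and to C1. C1 carries O2 and N5. N5 carries a methyl group and a hydroxy group. C8 is the inner carbon of the vinyl group. On the right stand two molecules. O2, C1 and C6 make one chain of cumulated double bonds. The other molecule has N5 on C8. So one bond forms and two break. N5-C8 forms, C6-C8 breaks and N5-C1 breaks. C6-C1 rises to a double bond.

Now the forecast. The forecaster pictured one motion through a cyclic array of C1, N5, C8 and C6. It argued that orbital topology would disfavour such a path. The forecaster reasoned that the amide bond would be strong and that N5 would lose its conjugation with the carbonyl group as N5-C1 stretched. It judged that the ordinary C6-C8 bond would get limited help from the developing cumulene. It thought that a four-membered array would align these changes poorly. Each of these should push the barrier up. The forecaster judged the products to be less stable than the conjugated amide, so it expected the transition state to lie toward the product side. It expected the old bonds to be largely broken and N5-C8 to be fairly well developed. The forecaster concluded that the transition state would be late, and it guessed a barrier and a distance each for N5-C1 and N5-C8.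

I turn to the calculation, and I need its terms. Here they are: the level is M06-2X/def2-TZVP//B3LYP-D3(BJ)/def2-SVP in the gas phase and the energies are given in electronic energy, unless something else is named; a barrier is counted from the minimum at the reactant end of the path. I settle the shape of the path. The path has a single stage. The saddle point on it has a single imaginary frequency of 675i cm-1.

How high is that point? The climb comes out as an 85.0 kcal/mol barrier in electronic energy above the minimum at the reactant end of the path at M06-2X/def2-TZVP//B3LYP-D3(BJ)/def2-SVP in the gas phase. The blind forecast of 52.0 kcal/mol for the barrier in electronic energy above the minimum at the reactant end of the path at M06-2X/def2-TZVP//B3LYP-D3(BJ)/def2-SVP in the gas phase came out 33.0 kcal/mol too low. For the whole step the calculation gives a 29.4 kcal/mol reaction energy in electronic energy between the minima at the two ends of the path at M06-2X/def2-TZVP//B3LYP-D3(BJ)/def2-SVP in the gas phase.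

Energy is done, so I go to the geometry. I take the old bond of the nitrogen to the carbonyl carbon. The path opens with N5-C1 measuring 1.38 Å at the reactant end of the path. Next comes N5-C1 measuring 1.58 Å at the transition state. The forecast of 1.90 Å for N5-C1 came out 0.32 Å too long.

Now the new bond. The path closes with N5-C8 measuring 1.39 Å at the product end of the path. Set beside that stands N5-C8 measuring 1.69 Å at the transition state. The forecast of 2.00 Å for N5-C8 came out 0.31 Å too long.

One bond remains, the carbon-carbon bond that breaks. It goes from C6-C8 measuring 1.52 Å at the reactant end of the path to C6-C8 measuring 1.99 Å at the transition state.

Lengths alone leave me short. I want a second measure. Bond orders are Wiberg bond orders in the IAO basis and charges are IAO charges, at B3LYP-D3(BJ)/def2-SVP. The saddle point has N5-C8 with a bond order of 0.65 at the transition state, C6-C8 with a bond order of 0.50 and N5-C1 with a bond order of 0.74. Around the carbonyl carbon I read C6-C1 with a bond order of 1.22 and C1-O2 with a bond order of 1.80.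

Then the charges, atom by atom, each from its start. The vinyl carbon goes from -0.11 e on C8 at the reactant end of the path to 0.01 e on C8 at the transition state. Its old partner goes from -0.29 e on C6 at the reactant end of the path to -0.41 e on C6 at the transition state. The carbonyl carbon goes from 0.42 e on C1 at the reactant end of the path to 0.39 e on C1 at the transition state. The nitrogen goes from -0.03 e on N5 at the reactant end of the path to 0.09 e on N5 at the transition state.

What moves at the saddle point? I look at the imaginary mode. Of the stretching of the three forming and breaking bonds in the imaginary mode, C6-C8 makes up 63%. Of the stretching of the three forming and breaking bonds in the imaginary mode, N5-C8 makes up 33%. Of the stretching of the three forming and breaking bonds in the imaginary mode, N5-C1 makes up 3%. I follow the two bonds at C8 along the path. Along the path N5-C8 and C6-C8 change together.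

Last question: how far has each bond come? I take the three in turn. N5-C8 has made 58% of its change in bond order at the transition state. C6-C8 has made 50% of its change in bond order. N5-C1 has made 37% of its change in bond order. The three forming and breaking bonds have made 48% of their change in bond order on average. The blind forecast that the transition state would be late does not hold: the transition state is central.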